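Question: for the ring opening `C[C@H]1[C@@H](N)[N@@H+:7]2[CH-:2][C@:5]12C>>CC1C(N)[NH:7][CH:2]=[C:5]1C`, how high is the barrier, how long is the breaking bond at the transition state, and where on the path does that transition state lie?

The forecaster could see the drawn structures, the bonds that change, the level and the medium. It could see no energy, no length and no bond order from the calculation.

The structures say this much. In the reactant `C[C@H]1[C@@H](N)[N@@H+:7]2[CH-:2][C@:5]12C` the atoms N7, C2 and C5 make a ring of three atoms. N7 carries a hydrogen and the formal positive charge, C2 carries one hydrogen and the formal negative charge, and C5 carries a methyl group. N7 and C5 also belong to a ring of four atoms, which is completed by the carbon with the amino group and the carbon with the other methyl group. In the step, N7-C5 breaks. C5-C2 rises to a double bond. The two formal charges vanish, and the product `CC1=CNC(N)C1C` is a ring of five atoms with a neutral nitrogen that keeps its hydrogen.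

The forecaster reasoned that the lone pair on C2 stands ready to push into the breaking bond. It thought that C5 could carry the positive character that develops while the bond stretches. The forecaster assumed that the bond would be weak and long from the start. It reasoned that the step would run very strongly toward the product, since charges cancel and the small ring opens. From this it expected a small barrier. It also expected a transition state close to the reactant, with only a limited stretch of the breaking bond and with the rest of the change coming beyond the saddle point.

Now the calculation. The path runs in one stage. The geometry comes next: the calculation gives N7-C5 at 1.51 Å at the reactant end of the path and N7-C5 at 1.81 Å at the transition state. For the electronic side, the charges are IAO charges and the bond orders are of Wiberg's kind, in the IAO basis, at B3LYP-D3(BJ)/def2-SVP. At the saddle point the calculation gives a bond order of 0.59 for N7-C5 at the transition state and a bond order of 1.24 for C5-C2. As a measure of progress, N7-C5 stands at 35% of its change in bond order. On nitrogen the calculation finds a charge of -0.15 e on N7 at the reactant end of the path and a charge of -0.21 e on N7 at the transition state.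

The question of height needs a convention: the level is ωB97M-V/def2-TZVP//B3LYP-D3(BJ)/def2-SVP in the gas phase and the energies are given in electronic energy, unless something else is named; a barrier is counted from the minimum at the reactant end of the path. The calculation gives a barrier of 14.5 kcal/mol in electronic energy above the minimum at the reactant end of the path at ωB97M-V/def2-TZVP//B3LYP-D3(BJ)/def2-SVP in the gas phase. Across the three methods, the same saddle point gives a barrier in electronic energy above the minimum at the reactant end of the path in the gas phase of 12.8 kcal/mol at B3LYP-D3(BJ)/def2-SVP, 15.5 kcal/mol at M06-2X/def2-TZVP and 14.5 kcal/mol at ωB97M-V/def2-TZVP. For the whole step the calculation gives a reaction energy of -74.4 kcal/mol in electronic energy between the minima at the two ends of the path at ωB97M-V/def2-TZVP//B3LYP-D3(BJ)/def2-SVP in the gas phase.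

The verdicts come item by item. On the length of the breaking bond: the blind forecast of 1.90 Å for N7-C5 at the transition state came out 0.09 Å too long, which counts as a hit. On the place of the transition state: the blind forecast that the transition state would be early holds: this is an early transition state. On the barrier: the blind forecast of 6.0 kcal/mol for the barrier in electronic energy above the minimum at the reactant end of the path at ωB97M-V/def2-TZVP//B3LYP-D3(BJ)/def2-SVP in the gas phase came out 8.5 kcal/mol too low.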